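The bonds of this step change in a ring of six reacting atoms at the saddle point, and the reaction as drawn is `C[CH:8]=[CH2:3].C[CH:5](CN)[CH3:4]>>C[CH2:8][CH3:3].C[C:5](CN)=[CH2:4]`.

The steps of one class all share one pattern of changing bonds between the same elements; in this step two carbon-hydrogen bonds form, two carbon-hydrogen bonds break, a carbon-carbon single bond becomes a double bond and a carbon-carbon double bond becomes a single bond; the members are steps that start from two molecules, taken from a public data set and computed anew. The class takes in which changing bonds share an atom and leaves out all else in a structure; in size the members go up to 10 non-hydrogen atoms.

Now the partners, for my own later use. The alkene is propene, `[CH2:3]=[CH:8]C`: C8 is its internal alkene carbon, carrying a methyl group and one hydrogen, and C3 is its methylene end, with two hydrogens. The other molecule is isobutylamine, `C[CH:5]([CH3:4])CN`, a primary amine. C5 is its tertiary carbon and carries H5, a methyl group, an aminomethyl group and C4. C4 is a methyl carbon, and H4 is one of its three hydrogens. Around the ring at the saddle point, the atoms stand in the order C8, H5, C5, C4, H4, C3, and that last atom closes back onto C8. Both named hydrogens change partner: C5-H5 breaks and C8-H5 forms, while C4-H4 breaks and C3-H4 forms. Between the carbons, C5-C4 rises to a double bond and C8-C3 drops to a single bond. New on the one side is the saturated three-carbon chain of propane, `C[CH2:8][CH3:3]`, where C8 now bears two hydrogens and C3 bears three. New on the other side is the alkene `[CH2:4]=[C:5](C)CN`, where C5 now bears no hydrogen and C4 is a methylene end.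

One level throughout, B3LYP-D3(BJ)/def2-SVP, geometries and harmonic frequencies included; 298.15 K, ideal gases at 1 atm each; in this class two molecules meet at the saddle point; each barrier is taken from the separated molecules. From electronic to Gibbs free energy a barrier adds three changes: zero-point energy, thermal enthalpy, and entropy times minus the temperature. In free energy the barrier of this step reads 50.2 kcal/mol, in electronic energy 42.0 kcal/mol: they differ by the correction, +8.2 kcal/mol. Two molecules become one unit at the saddle point, so free motion turns into vibration: the entropy term alone comes to +12.5 kcal/mol. Over 74 counted steps of the class: a median correction of +8.1 kcal/mol, +7.2 kcal/mol to +9.0 kcal/mol for four in five; this step's correction lies inside that range. The rule to carry over: electronic barrier plus 8.1 kcal/mol gives the barrier in free energy, within 0.9 kcal/mol for at least four in five counted steps. Here: 42.0 kcal/mol plus 8.1 kcal/mol makes 50.1 kcal/mol, against 50.2 kcal/mol computed: 0.1 kcal/mol apart, inside the margin. B3LYP-D3(BJ)/def2-SVP puts this step's electronic barrier too low: on the same geometries ωB97M-V/def2-TZVP gives 51.1 kcal/mol.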